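`COCC[CH2:8][C:6](=[O:9])[N-:3][N+:4](C)(C)C`

Start with the reacting atoms on the left side. The acyl carbon C6 carries the carbonyl oxygen O9, the methylene carbon C8 and the nitrogen N3. N3 bears a formal negative charge and is bonded to N4, which bears a formal positive charge and three methyl groups. C8 is one end of a three-carbon chain, and the other end of that chain carries a methoxy group. The reaction as drawn is `COCC[CH2:8][C:6](=[O:9])[N-:3][N+:4](C)(C)C>>COCC[CH2:8][N:3]=[C:6]=[O:9].C[N:4](C)C`. As drawn, from left to right, this step is a Curtius-type rearrangement of an N-acyl aminimide, the carbon group passing from the acyl carbon to nitrogen as the tertiary amine leaves.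

The left side is one molecule, `COCC[CH2:8][C:6](=[O:9])[N-:3][N+:4](C)(C)C`, neutral overall, with its two opposite charges on neighbouring nitrogens. The right side has two molecules, neither with a formal charge: the isocyanate `COCC[CH2:8][N:3]=[C:6]=[O:9]` and trimethylamine `C[N:4](C)C`. In the isocyanate, N3 is bonded to the chain through C8, and C6 stands between N3 and O9 with a double bond to each. Trimethylamine is N4 with its three methyl groups. The new bond is C8-N3. C8-C6 breaks, and N3-N4 breaks. C6-N3 rises to a double bond. On the product side N3 has two neighbours, C8 and C6, and C6 has two neighbours, N3 and O9.

The comparison is of electronic energies in the gas phase; both levels are run on one set of geometries, from B3LYP-D3(BJ)/def2-SVP; each reaction energy is taken between the separate, relaxed molecules of the two sides. This step's reaction energy is -20.7 kcal/mol at B3LYP-D3(BJ)/def2-SVP and -17.5 kcal/mol at ωB97M-V/def2-TZVP; that is a shift of +3.2 kcal/mol. Among the 33 steps counted for this class, the shift has a median of +3.1 kcal/mol, eight of ten from +2.3 kcal/mol to +3.3 kcal/mol; not among those counted, this step lies inside that span. For a further step in this class, the class's rule gives that step's reaction energy at ωB97M-V/def2-TZVP as the one at B3LYP-D3(BJ)/def2-SVP plus 3.1 kcal/mol; 0.8 kcal/mol is the margin, that span's farthest reach from its median; that margin is on the change of level alone. On this step: -20.7 kcal/mol plus 3.1 kcal/mol gives -17.6 kcal/mol, where ωB97M-V/def2-TZVP gives -17.5 kcal/mol; the difference, 0.1 kcal/mol, is inside the margin; if the 3.1 kcal/mol is left out, the gap comes to 3.2 kcal/mol.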